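The forecaster had the structures, the bonds that change, the level, the medium and the question. It had no number from the calculation. I start where it started.

Here is the step as drawn: `C[c:11]1[n:4][n:7][cH:2][n:8][n:6]1.C[C:5]#[C:10]Br>>C[C@@:11]12[N:4]=[N:7][C@@H:2]([N:8]=[N:6]1)[C:10](Br)=[C:5]2C`. The step drawn here, read from left to right, is a Diels-Alder reaction of an azine with an alkyne. Partner A is `C[c:11]1[n:4][n:7][cH:2][n:8][n:6]1`, which bears C2, N4, N6, N7, N8 and C11, and partner B is `C[C:5]#[C:10]Br`, which bears C5 and C10.

I read the structures. Partner A is a six-membered ring of four nitrogens and two carbons. C11 carries a methyl group and C2 carries a hydrogen. N4 and N7 link these two carbons on one side of the ring. N6 and N8 link them on the other. Partner B has a carbon-carbon triple bond. C5 carries a methyl group and C10 carries a bromine. Two bonds form, C11-C5 and C2-C10. The drawn product is bicyclic. In it C5-C10 is a double bond, and N4-N7 and N6-N8 are double bonds too.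

I turn to the forecast. The forecaster reasoned that partner A would be a good electron acceptor. It thought that the methyl group on C11 would weaken that character somewhat. The forecaster judged that partner B would be only modestly activated. It reasoned that the bromine on C10 would not change the barrier much. The forecaster concluded that the barrier would stay near that of a plain alkyne with such a ring.

The forecaster thought that the lone pairs on bromine might pull C5 closer to the ring. It reasoned that the C11-C5 contact would bring the two methyl groups close. It reasoned that the hydrogen on C2 would leave the C2-C10 contact open. It expected the acceptor strength at C11 to be reduced as well. The forecaster judged that these last effects would outweigh the pull on C5. It expected C2-C10 to be the shorter bond at the transition state. It expected C11-C5 to be the longer one. The forecaster assumed an appreciably exothermic step. It concluded that the transition state would be central, neither early nor late.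

Now I open the calculation. Unless something else is named, an energy here is an enthalpy at ωB97M-V/def2-TZVP on geometries from B3LYP-D3(BJ)/def2-SVP in the gas phase and a barrier is counted from the complex of the two partners. The saddle point comes with a single imaginary frequency of 432i cm-1. Along the path the bonds change in one stage.

How high is the pass? One set of structures, the saddle point and the minima on both sides as optimised at B3LYP-D3(BJ)/def2-SVP, gives a barrier in enthalpy above the complex of the two partners in the gas phase of 23.1 kcal/mol at B3LYP-D3(BJ)/def2-SVP, 21.7 kcal/mol at B3LYP-D3(BJ)/6-31G(d), 25.9 kcal/mol at M06-2X/def2-TZVP, 27.9 kcal/mol at ωB97X-D/def2-TZVP and 25.6 kcal/mol at ωB97M-V/def2-TZVP. The blind forecast of 22.0 kcal/mol for the barrier in enthalpy above the complex of the two partners at ωB97M-V/def2-TZVP//B3LYP-D3(BJ)/def2-SVP in the gas phase was 3.6 kcal/mol too low. For the whole step I write down a reaction energy that comes to -37.2 kcal/mol in enthalpy between the minima at the two ends of the path at ωB97M-V/def2-TZVP//B3LYP-D3(BJ)/def2-SVP in the gas phase.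

Now the geometry of the saddle point. I start with C11-C5. The optimised structure has C11-C5 measuring 2.37 Å at the transition state. The forecast of 2.32 Å for C11-C5 was 0.05 Å too short, which counts as a hit. Now C2-C10. The same structure has C2-C10 measuring 2.13 Å. The forecast of 2.18 Å for C2-C10 was 0.05 Å too long, which counts as a hit.

Next I need the electrons. Bond orders are Wiberg bond orders in the IAO basis and charges are IAO charges, at B3LYP-D3(BJ)/def2-SVP. I look at the frontier orbitals. The gap from the HOMO of partner A to the LUMO of partner B at B3LYP-D3(BJ)/def2-SVP, 6.8 eV, is larger than the gap from the HOMO of partner B to the LUMO of partner A at B3LYP-D3(BJ)/def2-SVP, 3.9 eV. What about charge between the partners? Partner B has given up 0.06 e of charge at the transition state, and partner A has taken up 0.06 e of charge at the transition state.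

Then the bonds of the ring. The saddle point has an N6-N8 bond order of 1.58 at the transition state and an N4-N7 bond order of 1.58. On the alkyne carbons I read a C5-C10 bond order of 2.41.

How far have the two forming bonds come? The bond order of C2-C10 at the transition state, 0.34, is larger than that of C11-C5, 0.24. C11-C5 has covered 24% of the way to its product bond order at the transition state, and C2-C10 has covered 32% of the way to its product bond order. On average the two forming bonds stand at 28% of their change in bond order. The blind forecast that the transition state would be central does not hold: this is an early transition state.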